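In `C[N@+:8](c1ccc(C#N)cc1)([CH2:2][C:4]#[CH:5])[O-:6]>>C[N:8](c1ccc(C#N)cc1)[O:6][CH:5]=[C:4]=[CH2:2]`, the nitrogen N8 of the reactant carries four groups: a methyl group, an aryl ring with a cyano group para to N8, the oxygen O6, and the methylene carbon C2. The step drawn here, read from left to right, is a [2,3] shift of propargylamine N-oxides to O-allenyl hydroxylamines. The reactant is an amine oxide: N8 bears a formal positive charge, O6 bears a formal negative charge, and the four different groups make N8 a stereocentre, drawn with a defined configuration. C2 links N8 to the alkyne, whose inner carbon C4 is bonded to C2 and whose terminal carbon C5 carries one hydrogen. The product is a hydroxylamine with no formal charge on any atom: N8 has three groups, namely the methyl group, the aryl ring and O6, and O6 is bonded to N8 and C5. C5, C4 and C2 make up an allene, with one hydrogen on C5 and two on C2. On the product side the new bond is C5-O6, between the oxygen and the terminal alkyne carbon of the reactant. Gone is C2-N8, the link between the methylene carbon and the nitrogen. C5-C4 is triple in the reactant and double in the product; C4-C2 is single in the reactant and double in the product. The geometries come from B3LYP-D3(BJ)/def2-SVP and stay the same at both levels; the energies are electronic, in the gas phase; a reaction energy is the difference between the reactant and the product, each at its lowest located minimum. This step's reaction energy reads -31.1 kcal/mol at B3LYP/def2-SVP and -28.1 kcal/mol at B3LYP-D3(BJ)/def2-SVP: the reaction energy shifts by +3.0 kcal/mol. For this class (36 counted steps), the median shift is +2.6 kcal/mol and eight of ten fall between +0.5 kcal/mol and +3.1 kcal/mol; this step, one of those counted, lies inside that span. Given a further step of the class, its reaction energy at B3LYP/def2-SVP plus 2.6 kcal/mol stands for the one at B3LYP-D3(BJ)/def2-SVP, give or take 2.1 kcal/mol, as far as that span reaches from the median; that margin is on the change of level alone; 2.1 kcal/mol of margin on a median of 2.6 kcal/mol is more than half: what carries to a further step is the direction of the shift more than its size. Worked on this step, -31.1 kcal/mol plus 2.6 kcal/mol makes -28.5 kcal/mol; the calculation at B3LYP-D3(BJ)/def2-SVP has -28.1 kcal/mol, 0.4 kcal/mol away, inside the margin; without the median shift the two values lie 3.0 kcal/mol apart. B3LYP-D3(BJ)/def2-SVP puts this step's reaction energy too low: on the same geometries ωB97M-V/def2-TZVP gives -20.4 kcal/mol.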